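`CC(=O)O[C:9](=[CH2:8])[CH2:4][O:7][C:6](N(C)C)=[S:2]`

The bonds you have to make and break here are S2-C8 and O7-C4, and you can find both atom pairs in this reaction: `CC(=O)O[C:9](=[CH2:8])[CH2:4][O:7][C:6](N(C)C)=[S:2]>>CC(=O)O[C:9]([CH2:8][S:2][C:6](N(C)C)=[O:7])=[CH2:4]`. As drawn, from left to right, this step is a [3,3] rearrangement of an O-allylic thiono compound to the S-allylic thiolo compound, drawn as one step. What is the molecule on the left? Its backbone is a chain of three carbons. C8 is a methylene end with two hydrogens, double-bonded to C9. C9 carries an acetoxy group through that group's ether oxygen, and a single bond joins C9 to C4. C4 also has two hydrogens and is bound to O7. O7 is bound to C6, and C6 carries a dimethylamino group and a double bond to S2. And the molecule on the right? It is an isomer of the reactant in which sulfur, not oxygen, links the chain to C6. S2-C8 forms and O7-C4 breaks. C9-C8 drops to a single bond and C4-C9 rises to a double bond. C4 is the methylene end on this side. S2-C6 drops to a single bond and C6-O7 rises to a double bond. C6 has a carbonyl oxygen beside its dimethylamino group. Reaction energies are differences between the reactant and the product, each at its lowest located minimum; both levels are run on one set of geometries, from B3LYP-D3(BJ)/def2-SVP; electronic energies in the gas phase are used throughout. For this step the calculation gives a reaction energy of -11.6 kcal/mol at B3LYP-D3(BJ)/def2-SVP and of -14.3 kcal/mol at B3LYP-D3(BJ)/def2-TZVP; the shift is -2.7 kcal/mol. Over 367 counted steps of this class, the median shift is -2.3 kcal/mol and eight of ten fall between -2.7 kcal/mol and -1.8 kcal/mol; this step is among those counted and lies at the lower end of that span. As to a further step of the class, the reaction energy at B3LYP-D3(BJ)/def2-TZVP is estimated as the one at B3LYP-D3(BJ)/def2-SVP less 2.3 kcal/mol; 0.5 kcal/mol is the margin, that span's farthest reach from its median; the margin is on the shift between the two levels alone, not on how accurate either level is. On this step: -11.6 kcal/mol less 2.3 kcal/mol gives -13.9 kcal/mol, where B3LYP-D3(BJ)/def2-TZVP gives -14.3 kcal/mol, a gap of 0.4 kcal/mol, inside the margin; the rule aside, 2.7 kcal/mol separates the value at B3LYP-D3(BJ)/def2-SVP from the value at B3LYP-D3(BJ)/def2-TZVP.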